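On seeing `CC(C)(C)[C:7]1=[CH:4][C@H:1]2[CH:6]=[CH:2][C@:3]1(Cl)[C:10](=O)[O:9]2`, the forecaster thought of a retro-cycloaddition in which a bicyclic lactone gives up carbon dioxide. The structures as drawn show what has to happen. The lactone bridge is tied to the carbocycle at two points: its oxygen O9 is bonded to C1, and its carbonyl carbon C10 is bonded to C3, the carbon that also carries chlorine. C7, next to C3, carries the tert-butyl group. In the products, `O=[C:10]=[O:9]` and `CC(C)(C)[c:7]1[cH:4][cH:1][cH:6][cH:2][c:3]1Cl`, the bridge is gone: C1-O9 breaks and C3-C10 breaks, and the six carbons that remain are drawn as a benzene ring.

The forecaster reasoned that a benzene ring and a very stable small molecule should make the step strongly downhill. It reasoned that the saddle point would therefore be reached while the two bridge bonds were still only partly stretched, and that the transition state should lie early. On the lengths, the forecaster argued that chlorine and full substitution at C3 should weaken the carbon-carbon bridge bond. The forecaster judged carbon-oxygen single bonds to be shorter and stiffer than carbon-carbon bonds, so it expected C1-O9 to be stretched less in absolute terms. The carbon-carbon bond was therefore expected to be the longer of the two at the saddle point. For the barrier, the forecaster thought of what retro-cycloadditions with such a payoff usually require, and it expected chlorine and the tert-butyl group to trim that value slightly.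

The geometry comes before the energy. The optimised reactant has a C3-C10 distance of 1.57 Å at the reactant end of the path and a C1-O9 distance of 1.47 Å. At the saddle point the carbon-carbon bridge bond shows a C3-C10 distance of 1.81 Å at the transition state. For this bond, the forecast of 2.15 Å for C3-C10 is 0.34 Å longer than the calculated value. The carbon-oxygen bridge bond is found with a C1-O9 distance of 1.89 Å. The forecast of 2.00 Å for C1-O9 is 0.11 Å longer than the calculated value and counts as a hit. However, the guesses that C1-O9 would be stretched less and that C3-C10 would be the longer bond at the saddle point do not hold.

Lengths alone do not tell how much bonding is left, and bond orders are the next quantity to consult; the charges are IAO charges and the bond orders are of Wiberg's kind, in the IAO basis, at B3LYP-D3(BJ)/def2-SVP. In these terms, the bond order of C1-O9 at the transition state, 0.46, is smaller than that of C3-C10, 0.60. Set against the whole change of each bond, C3-C10 stands at 32% of its change in bond order at the transition state, and C1-O9 stands at 48% of its change in bond order. The calculation also states that at the transition state, C3-C10 is less advanced than C1-O9. The part of the bridge that will leave has an O9-C10 bond order of 1.41 at the transition state. In the ring, the calculation finds a C2-C6 bond order of 1.72 and a C7-C4 bond order of 1.67. As for the course of the step, the path runs in one stage. Over both bridge bonds, the two breaking bonds have made 40% of their change in bond order on average at the transition state. Concerning the place of the saddle point on the path, the blind forecast that the transition state would be early holds: the saddle point is early.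

What remains is the energy, and the convention is stated once: energies are given in electronic energy at ωB97M-V/def2-TZVP//B3LYP-D3(BJ)/def2-SVP in the gas phase, unless something else is named, and a barrier is counted from the minimum at the reactant end of the path. The fragmentation has a reaction energy in electronic energy between the minima at the two ends of the path at ωB97M-V/def2-TZVP//B3LYP-D3(BJ)/def2-SVP in the gas phase that comes to -48.6 kcal/mol. The climb to the saddle point is a barrier in electronic energy above the minimum at the reactant end of the path at ωB97M-V/def2-TZVP//B3LYP-D3(BJ)/def2-SVP in the gas phase that comes to 18.4 kcal/mol. Against this number, the blind forecast of 27.0 kcal/mol for the barrier in electronic energy above the minimum at the reactant end of the path at ωB97M-V/def2-TZVP//B3LYP-D3(BJ)/def2-SVP in the gas phase lies 8.6 kcal/mol over the calculated value.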